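`COC(=O)Oc1ccc(/[N:7]=[CH:1]/[C:6](C)=[N+:3]=[N-:4])cc1`

Which of the bonds among N7, C1, C6, N3 and N4 have to be made, and which broken, in `COC(=O)Oc1ccc(/[N:7]=[CH:1]/[C:6](C)=[N+:3]=[N-:4])cc1>>COC(=O)Oc1ccc(-[n:7]2[cH:1][c:6](C)[n:3][n:4]2)cc1`? As drawn, from left to right, this step is a ring closure of an alpha-diazoimine to a 1,2,3-triazole. One bond forms, N7-N4, and no bond breaks.

What does the reactant hold at the atoms that react? It is an open chain of five atoms attached to a benzene ring. N7 bears that ring and is joined by a double bond to C1. C1 carries one hydrogen and a single bond to C6. C6 carries a methyl group and a double bond to N3, and N3 is joined by a double bond to N4. N3 bears a formal plus charge and N4 a formal minus charge. N4 carries no substituent.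

What stands on the benzene ring opposite the chain? Para to N7 is an oxygen atom that links the ring to a carbonyl carbon. That carbon also bears a second oxygen, which carries a methyl group, and the whole substituent is a methyl carbonate.

Where can a ring close? N7 and N4 are the two ends of the chain, so a bond between them joins all five atoms in a cycle.

What is new in the product? It holds a new five-membered ring of three nitrogens and two carbons. N7 now bears the benzene ring, C1 and N4. Written with localised bonds, N7-C1 and C6-N3 drop to single bonds and C1-C6 rises to a double bond. N3 and N4 carry no formal charge.

The two barriers are taken from the minimum at the reactant end of the path; one level serves throughout, B3LYP-D3(BJ)/def2-SVP, for geometries and harmonic frequencies too; free energies are for an ideal gas at 1 atm, 298.15 K; in this class one molecule passes through the saddle point.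

The Gibbs free energy of activation is the electronic barrier plus the changes in zero-point energy and thermal enthalpy, plus the entropy term, which is minus the temperature times the change in entropy.

In electronic energy the barrier is 6.7 kcal/mol, in free energy 6.9 kcal/mol: this step's correction comes to +0.2 kcal/mol.

By itself the entropy term is +1.1 kcal/mol: on one molecule's way to the saddle point, translation and nearly all rotation stay as they were.

In the 38 steps counted for this class the median correction is +0.8 kcal/mol, four in five from +0.2 kcal/mol to +1.1 kcal/mol; this step's correction lies at the lower end of that range.

With 0.8 kcal/mol added, the electronic barrier met the barrier in free energy within 0.6 kcal/mol in at least four of five counted steps; the same serves for a further step of the class.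

On this step the rule predicts 7.5 kcal/mol, the calculation finds 6.9 kcal/mol, 0.6 kcal/mol away, inside the margin.

How often such an estimate holds was counted on some computed cases of the class; for further cases it may hold less often.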